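Start with the groups at the reacting atoms, as drawn: `CC[N:6]=[N+:8]=[N-:3].CCS(=O)(=O)[C:4]#[N:9]>>CCS(=O)(=O)[c:4]1[n:6](CC)[n:8][n:3][n:9]1`. The step drawn here, read from left to right, is a 1,3-dipolar cycloaddition of an organic azide to a cyano group. The azide is ethyl azide, a chain of three nitrogens: N6, N8 and N3. N6 carries the ethyl group and is double-bonded to N8, which bears the formal plus charge. N3 is the unsubstituted end of the chain and bears the formal minus charge. The partner is ethanesulfonyl cyanide. Its C4 stands between N9, to which it is triple-bonded, and the sulfur of the sulfonyl group; that sulfur bears two oxygens and an ethyl group of its own. N9 is the cyano nitrogen and carries no substituent. Two bonds form, both between the two molecules: N6-C4 joins the ethyl-bearing end of the azide to the cyano carbon, and N3-N9 joins the unsubstituted end of the azide to the cyano nitrogen. What is new in the product is a five-membered ring of C4 and four nitrogens, with the sulfonyl group on C4 and the ethyl group on N6. C4-N9, drawn triple in the cyanide, is now a ring bond. B3LYP-D3(BJ)/def2-SVP for energies, geometries and harmonic frequencies alike, ideal gases at 298.15 K and 1 atm each; in this class two molecules meet at the saddle point, and barriers count from the separated molecules. A Gibbs free energy of activation adds to the electronic barrier the changes in zero-point energy, thermal enthalpy and, times minus the temperature, entropy. This step's barrier: 4.3 kcal/mol in electronic energy, 18.6 kcal/mol in free energy; the correction is +14.3 kcal/mol. The entropy term alone comes to +13.7 kcal/mol: at the saddle point two molecules move as one unit, and free motion has turned into vibration. The corrections of 31 counted steps of the class have a median of +13.6 kcal/mol; four fifths lie from +12.8 kcal/mol to +14.3 kcal/mol; the step told here lies at the upper end of that range. With only the electronic barrier of a further step in hand: add 13.6 kcal/mol, keep 0.8 kcal/mol as margin; at least four of five counted steps lay inside. Tried on this step: 4.3 kcal/mol and 13.6 kcal/mol add up to 17.9 kcal/mol; the calculation gives 18.6 kcal/mol: 0.7 kcal/mol off, inside the margin. With the geometries unchanged, a better level, ωB97M-V/def2-TZVP, gives this step an electronic barrier of 13.4 kcal/mol.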